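The bonds to be made and broken belong to this reaction: `C[C:8]#[N+:3][CH2-:5].COC(=O)C[C:9]#[C:7]C>>COC(=O)C[C:9]1=[C:7](C)[CH2:5][N:3]=[C:8]1C`. The step drawn here, read from left to right, is a 1,3-dipolar cycloaddition of a nitrile ylide to an alkyne. Two bonds form, C8-C9 and C5-C7, and no bond breaks. The ylide `[CH2-:5][N+:3]#[C:8]C` is a chain of three atoms, C8, N3 and C5. N3 carries a formal positive charge and a triple bond to C8, and C8 bears a methyl group. C5 is a methylene end with a formal negative charge. The alkyne `C[C:7]#[C:9]CC(=O)OC` has its triple bond between C7 and C9. C7 bears a methyl group, and C9 bears a methylene group attached to the methyl ester group. In the product `COC(=O)C[C:9]1=[C:7](C)[CH2:5][N:3]=[C:8]1C`, C9-C7 is drawn as a double bond, and the triple bond between N3 and C8 is also drawn as a double bond. The product has a five-membered ring of C5, N3, C8, C9 and C7, with no formal charge on any atom. C5 stands in this ring as a methylene group between N3 and C7. The level is B3LYP-D3(BJ)/def2-SVP throughout, and the kind of energy is electronic; the zero of every barrier is the separated molecules; the geometries are those optimised in the gas phase, and a solvent model enters by single-point energies on them. The barrier of this step is 5.5 kcal/mol in the gas phase, 7.5 kcal/mol in a conductor-like polarizable continuum model of toluene, a shift of +2.0 kcal/mol with the change of medium. Looking at all 305 counted steps of this class, this change of medium moves the barrier by +1.0 kcal/mol in the median; +0.6 kcal/mol to +1.4 kcal/mol covers eight of ten steps; this step belongs to those counted and lies above that span. Should a further step of the class come up, the barrier in the gas phase plus 1.0 kcal/mol serves as the estimate of the one in the conductor-like model of toluene, in most cases within 0.4 kcal/mol, the farthest that the span runs from its median; the margin speaks of the shift alone and leaves open whether the continuum model is right. On the present step 5.5 kcal/mol plus 1.0 kcal/mol comes out at 6.5 kcal/mol, while the conductor-like model of toluene gives 7.5 kcal/mol; the two lie 1.0 kcal/mol apart, outside the margin; with nothing added the gap would be 2.0 kcal/mol.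

How often such an estimate holds was counted on some computed cases of the class; for further cases it may hold less often.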